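Student: which way round does this alkyne add to the ylide, and how high is the barrier each way?

Tutor: Let us take it slowly and start with what the drawings show. One partner is the ylide `C/[N+:3]([CH2-:8])=[CH:6]\[C:2](C)=O`. Its nitrogen N3 carries a positive formal charge and a methyl group. C8 is a bare methylene end with a negative formal charge, bonded to N3. C6 is the other end, joined to N3 by a double bond, and it carries the acetyl group, whose carbonyl carbon is C2. The other partner is the alkyne `C[C:1]#[C:5]CC#N`. C1 of the triple bond carries a methyl group, and C5 carries a cyanomethyl group.

Each end of the ylide has to bond to one alkyne carbon, and that can happen in two pairings. Path 1 is `C/[N+:3]([CH2-:8])=[CH:6]\[C:2](C)=O.C[C:1]#[C:5]CC#N>>C[N:3]1[CH2:8][C:5](CC#N)=[C:1](C)[C@@H:6]1[C:2](C)=O`. Here C6-C1 and C8-C5 form, and the methyl group ends up on the ring carbon next to the acetyl-bearing carbon. Path 2 is `C/[N+:3]([CH2-:8])=[CH:6]\[C:2](C)=O.C[C:1]#[C:5]CC#N>>C[N:3]1[CH2:8][C:1](C)=[C:5](CC#N)[C@@H:6]1[C:2](C)=O`. Here C6-C5 and C8-C1 form, and the cyanomethyl group takes that place instead. Each product as drawn holds a five-membered ring.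

What would one expect from the drawings alone? The forecaster reasoned that the bare end C8 would be the nucleophilic end of the ylide, while the acetyl group should make C6 less nucleophilic and harder to reach. It expected the cyanomethyl group to act mainly as the larger substituent, and it thought that this group should stay away from the acetyl group on C6. It also thought that the inductive pull of the cyanomethyl group should steer C8 toward C5, which is probably mistaken, as that pull tends to make the far carbon, C1, the more electrophilic one. Both arguments would pair C8 with C5, and the forecaster expected that path 1 would have the lower barrier.

Energies enter here, with one convention for what follows: unless something else is named, barriers are counted from the separated molecules and given in electronic energy, in the gas phase, at ωB97M-V/def2-TZVP//B3LYP-D3(BJ)/def2-SVP. On the barriers themselves, the blind forecast that path 1 would have the lower barrier does not hold: the barrier in electronic energy above the separated molecules at ωB97M-V/def2-TZVP//B3LYP-D3(BJ)/def2-SVP in the gas phase on path 2, 5.2 kcal/mol, and that on path 1, 4.8 kcal/mol, are about the same.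

Now walk each path to its transition state and read the distances of the two forming bonds. One note on terms for the atoms further down: by bond order is meant the Wiberg bond order in the IAO basis, by charge the IAO charge, at B3LYP-D3(BJ)/def2-SVP. Take path 1: C8-C5 at the transition state of path 1, 2.27 Å, is shorter than C6-C1, 2.53 Å. Path 2 pairs the atoms the other way: C6-C5 at the transition state of path 2, 2.51 Å, is longer than C8-C1, 2.28 Å. As for the position of these saddle points along the path, the transition state is early in both paths. Both transition states are s-cis: the oxygen of the acetyl group lies on the same side of its bond to C6 as the double bond to N3.

Next, the atoms. At the ylide ends, the two paths are about the same in the charge on C6 and the charge on C8, all at the transition state. The alkyne carbons are where the pairings part ways. Where C5 meets C8, the calculation has -0.11 e on C5 at the transition state of path 1 and -0.04 e on C1. Where C5 meets C6, it has -0.09 e on C5 at the transition state of path 2 and -0.06 e on C1.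

Now the two products. For the overall step, the reaction energy in electronic energy between the separate, relaxed molecules of the two sides at ωB97M-V/def2-TZVP//B3LYP-D3(BJ)/def2-SVP in the gas phase on path 2, -76.8 kcal/mol, and that on path 1, -76.5 kcal/mol, are about the same.

Back to your question on the barriers: the barrier in electronic energy above the separated molecules at ωB97M-V/def2-TZVP//B3LYP-D3(BJ)/def2-SVP in the gas phase of path 1 and that of path 2 lie 0.4 kcal/mol apart, which counts as about the same. Path 1 and path 2 lie too close to name a winner. The geometry's own functional and basis give a second look at the same two saddle points: the barrier in electronic energy above the separated molecules at B3LYP-D3(BJ)/def2-SVP in the gas phase on path 2, 2.0 kcal/mol, and that on path 1, 1.3 kcal/mol, are about the same.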